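A forecaster working from this step alone can see the structures, the bonds that change, the level and the medium, and can see no number from the calculation. The step on the page is `[Cl:1][C:5][Cl:4].CC(C)(C1CC1)[C:7]#[CH:8]>>CC(C)(C1CC1)[C:7]1=[CH:8][C@@:5]1([Cl:1])[Cl:4]`. The step drawn here, read from left to right, is an addition of a singlet carbene to an alkyne (a cyclopropene forms). Partner A is `[Cl:1][C:5][Cl:4]`, which bears Cl1, Cl4 and C5, and partner B is `[CH:8]#[C:7]C(C)(C)C1CC1`, which bears C7 and C8.

The drawing gives a fair amount. C5 is the carbon that bears both chlorines. C8 is the end of the triple bond and carries the hydrogen, while C7 carries a quaternary carbon with two methyl groups and a cyclopropyl group. The bonds that must form are C5-C8 and C5-C7. C7 and C8 are joined by a triple bond on the left and by a double bond on the right. The product as drawn holds a three-membered ring with both chlorines on one carbon. What the drawing leaves open is the height of the barrier and the shape of the transition state.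

The forecaster pictured the triple bond feeding electrons into the empty orbital of the carbene carbon. It reasoned that the end bearing only a hydrogen would be the easier one to approach. It also reasoned that C7 would carry positive character more readily as electrons flowed toward the carbene. The forecaster concluded that C5 should stand nearer C8 than C7 at the transition state. It argued that an alkyne should react less readily with a carbene than an alkene would, and that forming the cyclopropene ring should add to the cost. That reasoning would leave a definite barrier to climb from the separated molecules. The forecaster judged that the large release of energy should make the transition state early.

Start with the energies of the step. Energies are given in electronic energy at ωB97M-V/def2-TZVP//B3LYP-D3(BJ)/def2-SVP in the gas phase, unless something else is named, and a barrier is counted from the separated molecules. From one end of the path to the other, the calculation has a reaction energy of -67.3 kcal/mol in electronic energy between the separate, relaxed molecules of the two sides at ωB97M-V/def2-TZVP//B3LYP-D3(BJ)/def2-SVP in the gas phase. For the climb to the transition state it gives a barrier in electronic energy above the separated molecules at ωB97M-V/def2-TZVP//B3LYP-D3(BJ)/def2-SVP in the gas phase that comes to 3.2 kcal/mol. The blind forecast of 9.0 kcal/mol for the barrier in electronic energy above the separated molecules at ωB97M-V/def2-TZVP//B3LYP-D3(BJ)/def2-SVP in the gas phase came out 5.8 kcal/mol too high.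

The frontier orbitals come next, with the HOMO of partner B at -7.3 eV at B3LYP-D3(BJ)/def2-SVP and the LUMO of partner A at -3.4 eV at B3LYP-D3(BJ)/def2-SVP. The gap from the HOMO of partner B to the LUMO of partner A at B3LYP-D3(BJ)/def2-SVP, 3.9 eV, is smaller than the gap from the HOMO of partner A to the LUMO of partner B at B3LYP-D3(BJ)/def2-SVP, 8.3 eV.

Now the geometry of the saddle point. The optimised structure has C5-C8 measuring 2.54 Å at the transition state. The forecast of 2.20 Å for C5-C8 came out 0.34 Å too short. The other forming bond shows C5-C7 measuring 2.16 Å. The forecast of 2.60 Å for C5-C7 came out 0.44 Å too long. At the far end of the path stand C5-C8 measuring 1.45 Å at the product end of the path and C5-C7 measuring 1.46 Å.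

How far have the new bonds come at the saddle point? Bond orders are Wiberg bond orders in the IAO basis and charges are IAO charges, at B3LYP-D3(BJ)/def2-SVP. The structure carries C5-C8 with a bond order of 0.27 at the transition state and C5-C7 with a bond order of 0.28. Alongside them stands C8-C7 with a bond order of 2.56. The carbene's own bonds appear as Cl1-C5 with a bond order of 1.18 and C5-Cl4 with a bond order of 1.18. C5-C8 has covered 25% of the way to its product bond order, and C5-C7 has covered 27% of the way to its product bond order. The two forming bonds have made 26% of their change in bond order on average. The path runs in one stage. The blind forecast that the transition state would be early holds: the transition state is early.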